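In `Br[C:1]([CH:9]=[CH2:2])=[CH2:6].c1cc(C[CH:3]=[O:8])co1>>Br[C:1]1=[CH:9][CH2:2][C@@H:3](Cc2ccoc2)[O:8][CH2:6]1` the bonds to be made are C2-C3 and C6-O8. C3-O8 drops to a single bond, C2-C9 drops to a single bond and C1-C6 drops to a single bond, while C9-C1 rises to a double bond. C2 and C6 are the two ends of the carbon chain C2, C9, C1, C6, and the bromine stays on C1. The carbonyl carbon C3 keeps its methylene link to the five-membered oxygen ring. In the product a ring of six atoms has closed: C1, C9, C2, C3, O8, C6.

The step drawn here, read from left to right, is a hetero-Diels-Alder reaction of a diene with a heterodienophile.

The saddle point and the minima on both sides were optimised at B3LYP-D3(BJ)/def2-SVP, and the other levels discussed here are single points on those geometries. At the saddle point the reacting atoms form a ring of six atoms, and the shape is exo. How high is the barrier at the level of the geometry? How far from that number do the other levels stand, for the barrier and for the reaction energy?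

The setting, unless another is named: electronic energy, B3LYP-D3(BJ)/def2-SVP, the gas phase, with a barrier measured from the separated molecules. The calculation gives a 20.8 kcal/mol barrier at B3LYP-D3(BJ)/def2-SVP in the gas phase, in electronic energy, above the separated molecules. Closing the ring comes with a -29.0 kcal/mol reaction energy at B3LYP-D3(BJ)/def2-SVP in the gas phase, in electronic energy, between the separate, relaxed molecules of the two sides.

Next is the level that keeps the basis set of the geometry's level and changes the functional. Its single points place the saddle point at a 23.9 kcal/mol barrier at ωB97X-D/def2-SVP//B3LYP-D3(BJ)/def2-SVP in the gas phase, in electronic energy, above the separated molecules. From B3LYP-D3(BJ)/def2-SVP to ωB97X-D/def2-SVP//B3LYP-D3(BJ)/def2-SVP the barrier, counted from the separated molecules, rises by 3.1 kcal/mol; both barriers are in electronic energy in the gas phase. Closing the ring now comes with a -34.8 kcal/mol reaction energy at ωB97X-D/def2-SVP//B3LYP-D3(BJ)/def2-SVP in the gas phase, in electronic energy, between the separate, relaxed molecules of the two sides.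

The remaining level is B3LYP/6-31G(d), which has a basis set of its own. On the same structures, the saddle point stands at a 27.5 kcal/mol barrier at B3LYP/6-31G(d)//B3LYP-D3(BJ)/def2-SVP in the gas phase, in electronic energy, above the separated molecules. From B3LYP-D3(BJ)/def2-SVP to B3LYP/6-31G(d)//B3LYP-D3(BJ)/def2-SVP the barrier, counted from the separated molecules, rises by 6.7 kcal/mol; both barriers are in electronic energy in the gas phase. Closing the ring here comes with a -23.2 kcal/mol reaction energy at B3LYP/6-31G(d)//B3LYP-D3(BJ)/def2-SVP in the gas phase, in electronic energy, between the separate, relaxed molecules of the two sides.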